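The bonds to make and to break can be read off the labels in `C[C:2](C)=[C:6]=O.C1C[CH:7]=[CH:5]1>>C[C:2]1(C)[C:6](=O)[C@H:5]2CC[C@@H:7]12`. The step drawn here, read from left to right, is a [2+2] cycloaddition of a ketene with an alkene to a cyclobutanone. On the left stands dimethylketene, `C[C:2](C)=[C:6]=O`: C2 carries two methyl groups and is double-bonded to C6, and C6 is double-bonded to the oxygen. Its partner is cyclobutene, `[CH:7]1=[CH:5]CC1`, a four-membered carbon ring in which C5 and C7 are joined by the double bond and carry one hydrogen each, with two methylene groups making up the rest of the ring. On the right stands one molecule, `C[C:2]1(C)[C:6](=O)[C@H:5]2CC[C@H:7]21`: two four-membered rings sharing C5-C7, the new ring being C2, C6, C5 and C7, with C6 as its ketone carbon. The new bonds are C2-C7 and C6-C5. No bond is lost outright: C2-C6 drops to a single bond, and C5-C7 drops to a single bond. C5 and C7 are drawn as stereocentres in the product. The energies are electronic, in the gas phase; by reaction energy is meant the difference between the separate, relaxed molecules of the two sides; both levels are run on one set of geometries, from B3LYP-D3(BJ)/def2-SVP. From M06-2X/def2-TZVP to ωB97M-V/def2-TZVP this step's reaction energy goes from -30.6 kcal/mol to -34.1 kcal/mol; that is a shift of -3.5 kcal/mol. In this class, with 85 steps counted, the median shift is -2.9 kcal/mol and eight of ten fall between -3.6 kcal/mol and -2.5 kcal/mol; among those counted, this step lies inside that span. As to a further step of the class, the estimate of the reaction energy at ωB97M-V/def2-TZVP is the value at M06-2X/def2-TZVP less 2.9 kcal/mol, with a margin of 0.7 kcal/mol (how far the span above reaches from its median); what the margin covers is the shift's spread among the counted steps, not the error of either level. For this step the rule yields -30.6 kcal/mol less 2.9 kcal/mol, that is -33.5 kcal/mol, where ωB97M-V/def2-TZVP gives -34.1 kcal/mol; the difference, 0.6 kcal/mol, is inside the margin.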